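One bond has to break in `Fc1c(F)c(F)c([C@@H:6]2[CH:8]=[CH:7][S:4]2)c(F)c1F>>Fc1c(F)c(F)c(/[CH:6]=[CH:8]/[CH:7]=[S:4])c(F)c1F`, and that bond is S4-C6, which joins sulfur to the ring carbon carrying the pentafluorophenyl group. No bond forms between atoms that were apart: you can check that every neighbour on the right is already a neighbour on the left. The drawing asks for further changes along the ring. S4-C7 rises to a double bond. C8-C6 rises to a double bond. C7-C8 drops to a single bond.

The step drawn here, read from left to right, is a four-electron ring opening of a 2H-thiete.

Now read the left side slowly. It holds a four-membered ring made of one sulfur atom and three carbons. C6 carries a hydrogen and the aryl ring, while C7 and C8 carry one hydrogen each. On the right that ring is gone, and you have an open chain running from the aryl ring through C6, C8 and C7 to S4. You are looking at a carbon-sulfur double bond at the end of that chain. The aryl ring with its five fluorines is the same on both sides of the arrow, so you can leave it out of your bookkeeping. Neither side carries a formal charge.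

Two conventions, and then we walk along the path. Here the level is B3LYP-D3(BJ)/def2-SVP in the gas phase, energies are told in electronic energy and a barrier is measured from the minimum at the reactant end of the path, save where something else is named. Also, by bond order is meant the Wiberg bond order in the IAO basis, by charge the IAO charge.

Keep your eye on S4-C6, the bond that breaks. Once 51% of the stretch of the path in which the bonds change lies behind, the electronic energy at B3LYP-D3(BJ)/def2-SVP in the gas phase has come to 15.7 kcal/mol above the minimum at the reactant end of the path; S4-C6 measures 2.40 Å (bond order 0.63).

Where does the transition state lie? 58% of the stretch of the path in which the bonds change lies before the transition state.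

How high is that saddle point? The calculation gives a 15.9 kcal/mol barrier in electronic energy above the minimum at the reactant end of the path at B3LYP-D3(BJ)/def2-SVP in the gas phase. Beside it stands a 23.5 kcal/mol barrier in electronic energy above the minimum at the reactant end of the path at ωB97M-V/def2-TZVP//B3LYP-D3(BJ)/def2-SVP in the gas phase.

How far has the bond change come there? Judged by how far the bond change has come at the transition state, 49% (under 40% early, over 60% late), the transition state is central; the per cent of the stretch says where it lies on the way, which is another measure.

And the breaking bond, S4-C6? S4-C6 reaches half of its change at 58% of the stretch of the path in which the bonds change. Along the path the bonds change in one stage.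

Then go on along the path and stay with S4-C6. Once 98% of the stretch of the path in which the bonds change lies behind, the electronic energy at B3LYP-D3(BJ)/def2-SVP in the gas phase has come to 8.1 kcal/mol above the minimum at the reactant end of the path; S4-C6 measures 2.74 Å (bond order 0.18).

Note that the point at 98% of that stretch is not the path's end: its energy stands 20.9 kcal/mol above the minimum at the product end of the path. The step has a -12.8 kcal/mol reaction energy in electronic energy between the minima at the two ends of the path at B3LYP-D3(BJ)/def2-SVP in the gas phase. This step's reaction energy is better taken from ωB97M-V/def2-TZVP, which on the same geometries gives -4.6 kcal/mol.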